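The forecaster could see the structures, the bonds that change, the level and the medium. It could see no number of the calculation. I take the same seat and begin with the drawing: `C/[N:4]=[N+:7](\C)[N-:1]C(=O)CC#N.N#CC[C:9]#[CH:2]>>C[N:4]1[N:7](C)[N:1](C(=O)CC#N)[CH:2]=[C:9]1CC#N`. The step drawn here, read from left to right, is a 1,3-dipolar cycloaddition of an azimine to an alkyne. Partner A is `C/[N:4]=[N+:7](\C)[N-:1]C(=O)CC#N`, which bears N1, N4 and N7, and partner B is `[CH:2]#[C:9]CC#N`, which bears C2 and C9.

I read the groups one by one. N1 bears the acyl group. N4 and N7 each bear a methyl group. C9 bears the cyanomethyl group, and C2 bears a hydrogen. Two bonds form, N4-C9 and N1-C2. The product holds a ring of five atoms.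

The forecaster reasoned that the cyanomethyl group would pull on the alkyne only mildly. It thought the occupied orbital of the dipole should carry the interaction. It reasoned from these two points to a figure for the barrier. The forecaster argued that the acyl group should draw density away from N1, so that N4 would be the more nucleophilic end. It expected N4 to meet the substituted carbon C9. It expected N1 to meet the bare carbon C2. The forecaster thought the cyanomethyl group should polarize the triple bond and leave C2 the more electrophilic carbon. It expected N1-C2 to be the shorter forming bond at the transition state and N4-C9 the longer one. The forecaster reasoned that the step should release a great deal of energy because two new bonds should form at the cost of two pi bonds and a separation of formal charge. It expected an early transition state with both forming bonds still long.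

Now the calculation. The saddle point carries a single imaginary frequency of 390i cm-1. Along the path the bonds change in one stage.

I take the bond that closes at C9. The optimised structure has N4-C9 at 2.17 Å at the transition state. The forecast of 2.32 Å for N4-C9 is 0.15 Å longer than the calculated value and counts as a hit.

Then the bond from N1 to the terminal carbon. The computed saddle point holds N1-C2 at 2.09 Å. The forecast of 2.18 Å for N1-C2 is 0.09 Å longer than the calculated value and counts as a hit.

The path ends with N4-C9 at 1.41 Å at the product end of the path and N1-C2 at 1.43 Å.

Now I want a measure of bond change. By bond order is meant the Wiberg bond order in the IAO basis, by charge the IAO charge, at B3LYP-D3(BJ)/def2-SVP. In the calculation the new bonds stand as N4-C9 with a bond order of 0.34 at the transition state and N1-C2 with a bond order of 0.34. The nitrogen chain has N4-N7 with a bond order of 1.34 and N7-N1 with a bond order of 1.23, and the alkyne carbons have C9-C2 with a bond order of 2.46.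

How far along is that? N4-C9 has covered 31% of the way to its product bond order, and N1-C2 has covered 34% of the way to its product bond order. The two forming bonds have made 32% of their change in bond order on average.

Where does that put the saddle point on the path? The blind forecast that the transition state would be early holds: the saddle point is early.

Energies remain. Unless something else is named, an energy here is an electronic energy at ωB97M-V/def2-TZVP on geometries from B3LYP-D3(BJ)/def2-SVP in the gas phase, and a barrier is counted from the separated molecules. I start with the cost of distorting the partners. The 10.7 kcal/mol of electronic energy to distort partner A, the 11.5 kcal/mol of electronic energy to distort partner B and the electronic interaction energy of -17.7 kcal/mol between them add up to the barrier of 4.5 kcal/mol in electronic energy above the separated molecules at B3LYP-D3(BJ)/def2-SVP in the gas phase.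

For the whole step I land on a reaction energy of -63.3 kcal/mol in electronic energy between the separate, relaxed molecules of the two sides at ωB97M-V/def2-TZVP//B3LYP-D3(BJ)/def2-SVP in the gas phase.

Now the height of the barrier, method by method. The barrier in electronic energy above the separated molecules in the gas phase, always with the saddle point and the minima on both sides as optimised at B3LYP-D3(BJ)/def2-SVP, comes to 4.5 kcal/mol at B3LYP-D3(BJ)/def2-SVP, 4.1 kcal/mol at B3LYP-D3(BJ)/6-31G(d), 9.4 kcal/mol at B3LYP-D3(BJ)/def2-TZVP, 6.7 kcal/mol at M06-2X/6-31G(d) and 10.2 kcal/mol at ωB97M-V/def2-TZVP. The blind forecast of 14.0 kcal/mol for the barrier in electronic energy above the separated molecules at ωB97M-V/def2-TZVP//B3LYP-D3(BJ)/def2-SVP in the gas phase lies 3.8 kcal/mol over the calculated value.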